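`[CH3:1][OH:6].Fc1cc(F)cc(C[CH:3]=[O:2])c1`

H1-C3 and H6-O2 form, and H1-C1 and O6-H6 break, in this reaction: `[CH3:1][OH:6].Fc1cc(F)cc(C[CH:3]=[O:2])c1>>[CH2:1]=[O:6].Fc1cc(F)cc(C[CH2:3][OH:2])c1`. As drawn, from left to right, this step is an uncatalysed transfer of two hydrogens from an alcohol to a carbonyl group. What are the two molecules on the left? The alcohol is methanol, `[CH3:1][OH:6]`. Its carbon, C1, carries three hydrogens, and H1 is one of them; its oxygen, O6, carries H6. The carbonyl partner is an aldehyde, `[O:2]=[CH:3]Cc1cc(F)cc(F)c1`. Its carbonyl carbon, C3, carries one hydrogen and a methylene group, and that methylene group joins it to a six-membered benzene ring. Where are the fluorines? Two ring carbons carry one fluorine each, and one unsubstituted ring carbon separates each of them from the ring carbon that bears the methylene group. You have six named atoms to follow: C1, O6, H1 and H6 sit in methanol, C3 and O2 in the aldehyde. The ring, its fluorines and the methylene group carry no labels and have no bond on your list of changes. Where does each hydrogen go? H1 starts on one carbon and ends on another, passing from C1 to C3. H6 starts on one oxygen and ends on another, passing from O6 to O2. C1-O6 rises to a double bond, and C3-O2 drops to a single bond. What is new on the right? You now have formaldehyde, `[CH2:1]=[O:6]`, in which C1 bears two hydrogens and a double bond to O6, and the primary alcohol `[OH:2][CH2:3]Cc1cc(F)cc(F)c1`, in which C3 has gained H1 and O2 has gained H6. Barriers from the separated molecules, in electronic energy, in the gas phase, on geometries optimised at B3LYP-D3(BJ)/def2-SVP. +9.6 kcal/mol: by so much this step's barrier moves from B3LYP-D3(BJ)/def2-SVP, 19.6 kcal/mol, to ωB97M-V/def2-TZVP, 29.2 kcal/mol. Of its class 75 steps are computed alike: for them that move has a median of +9.1 kcal/mol, and eight of ten lie between +8.6 kcal/mol and +9.8 kcal/mol: this step lies inside that span. What to allow for on a next step of this class computed alike: 0.7 kcal/mol around the barrier at B3LYP-D3(BJ)/def2-SVP with the class's median added, as in eight of ten or more of these steps. This step's own sum, 28.7 kcal/mol, misses its barrier at ωB97M-V/def2-TZVP by 0.5 kcal/mol: within the allowance; taken as it is, the barrier at B3LYP-D3(BJ)/def2-SVP misses that at ωB97M-V/def2-TZVP by 9.6 kcal/mol; this step is one of the 75 steps counted.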